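`O[C@H:1]([C:2]#[CH:4])[CH2:3][C:9]#[N:6]`

Question: what does exchanging the methyl group on C1 for a hydroxy group do to the barrier of this rearrangement, and what goes along with it at the transition state?

Both reactions share the same skeleton and the same reacting atoms. A terminal alkyne carbon C4 is joined through C2 to C1, C1 is joined to the methylene carbon C3, and C3 carries the cyano group made of C9 and N6. These six atoms form the ring of the transition state. N6-C4 forms and C1-C3 breaks. The hydroxy member reads `O[C@H:1]([C:2]#[CH:4])[CH2:3][C:9]#[N:6]>>O[CH:1]=[C:2]=[CH:4][N:6]=[C:9]=[CH2:3]` and the methyl member reads `C[C@H:1]([C:2]#[CH:4])[CH2:3][C:9]#[N:6]>>C[CH:1]=[C:2]=[CH:4][N:6]=[C:9]=[CH2:3]`. The one group that varies stands on C1, an atom that gives up a bond in the step.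

How high is each barrier? For what comes next, energies are given in electronic energy at ωB97M-V/def2-TZVP//B3LYP-D3(BJ)/def2-SVP in the gas phase, unless something else is named, and a barrier is counted from the minimum at the reactant end of the path. At this level of theory, from the methyl member to the hydroxy member the barrier goes down by 2.9 kcal/mol, from 55.0 kcal/mol to 52.1 kcal/mol.

Now the two transition states, bond by bond; here the bond orders are of Wiberg's kind, in the IAO basis, at B3LYP-D3(BJ)/def2-SVP. The varied group stands on C1. C1-C3 is the bond to ask about at the outset, along with the mean of the two bonds. The calculation finds that the two members are about the same in the mean share of their change in bond order that the two forming and breaking bonds have made and the share of its change in bond order that C1-C3 has made, all at the transition state. What about the new bond at the other end of the ring, away from the varied group? At this level, the share of its change in bond order that N6-C4 has made at the transition state of the methyl member, 51%, is larger than that at the transition state of the hydroxy member, 45%. Within the methyl member, the calculation finds that C1-C3 and N6-C4 are about equally far along at the transition state of the methyl member. For the hydroxy member the calculation gives these shares: C1-C3 has made 60% of its change in bond order at the transition state of the hydroxy member, and N6-C4 has made 45% of its change in bond order. How evenly do the bonds change in each case? By this model, the synchronicity at the transition state of the hydroxy member, 0.86, is smaller than that at the transition state of the methyl member, 0.96. As for the place on the path, the calculation finds that the transition state is central in both members.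

Where does each step end? At this level, the reaction energy in electronic energy between the minima at the two ends of the path at ωB97M-V/def2-TZVP//B3LYP-D3(BJ)/def2-SVP in the gas phase for the hydroxy member, 25.5 kcal/mol, is lower than that for the methyl member, 26.9 kcal/mol.

What comes with the barrier of the hydroxy member in this pair?

In this pair the lower barrier at ωB97M-V/def2-TZVP goes with the smaller share of its change in bond order that N6-C4 has made at the transition state.

Now the reaction energies.

In this pair the lower barrier goes with the lower reaction energy between the minima at the two ends of the path.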